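Student: When `Clc1cccc([N:6]=[N+:2]=[N-:7])c1.O=C1OC[CH:5]=[CH:8]1>>O=C1OC[C@H:5]2[N:6](c3cccc(Cl)c3)[N:2]=[N:7][C@@H:8]12` runs, how high is the barrier, and what does the transition state look like?

Tutor: On seeing these structures the forecaster thought that the double bond of the lactone would be the electron-poor partner. It reasoned that the carbonyl next to C8 would make it so.

Before we follow that thought further, read the drawing with me. As drawn, from left to right, this step is a 1,3-dipolar cycloaddition of an azide to an alkene. Partner A is `[N-:7]=[N+:2]=[N:6]c1cccc(Cl)c1`, which bears N2, N6 and N7, and partner B is `O=C1[CH:8]=[CH:5]CO1`, which bears C5 and C8. N6 is the azide nitrogen that carries the chlorophenyl ring, N2 is the central nitrogen and N7 is the terminal one. In the lactone, C8 is bonded to the carbonyl carbon, and C5 is bonded to the ring methylene next to the oxygen. Two bonds form, N6-C5 and N7-C8, so a new ring closes on the edge of the lactone, and C5-C8 and N6-N2 each drop to a single bond.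

Now back to the forecaster. It reasoned that the azide would act as a donor through N6, with its filled orbital meeting the empty orbital of the alkene at C5. The forecaster argued that N7 would be the poorer donor end and that C8 would be the weaker acceptor. From that pairing it expected N6-C5 to be the shorter forming bond at the transition state, with N7-C8 the longer one.

For the energy, the forecaster reasoned that the azide would have to bend and that the alkene would have to give up conjugation with the carbonyl. It thought the ring would help by holding the alkene in a reactive geometry. The meta chlorine should add only marginally to the barrier. Both forming bonds should still be long at the saddle point, and the forecaster concluded that the transition state would be central.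

Now the calculation, beginning with the two forming bonds. The optimised structure has N6-C5 measuring 2.07 Å at the transition state. The forecast of 2.05 Å for N6-C5 turned out 0.02 Å too short, which counts as a hit. The other forming bond comes with N7-C8 measuring 2.13 Å. The forecast of 2.28 Å for N7-C8 turned out 0.15 Å too long, which counts as a hit. For scale, the calculation has N6-C5 measuring 1.46 Å at the product end of the path and N7-C8 measuring 1.49 Å.

How far have the bonds come by the saddle point? By bond order is meant the Wiberg bond order in the IAO basis, by charge the IAO charge, at B3LYP-D3(BJ)/def2-SVP. The new bonds show an N6-C5 bond order of 0.37 at the transition state and an N7-C8 bond order of 0.37. The azide chain and the alkene carbons show an N6-N2 bond order of 1.36, an N7-N2 bond order of 2.12 and a C5-C8 bond order of 1.44. On average the two forming bonds stand at 38% of their change in bond order. The blind forecast that the transition state would be central does not hold: the saddle point is early.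

Let us turn to the energy. What follows is electronic energy at ωB97M-V/def2-TZVP on geometries from B3LYP-D3(BJ)/def2-SVP in the gas phase, with each barrier counted from the separated molecules, wherever nothing else is named. Bringing partner A into its shape at the saddle point takes an electronic distortion energy of partner A of 22.5 kcal/mol at B3LYP-D3(BJ)/def2-SVP in the gas phase. Partner B takes an electronic distortion energy of partner B of 8.8 kcal/mol at B3LYP-D3(BJ)/def2-SVP in the gas phase. Against these costs stands an electronic interaction energy of -17.4 kcal/mol between the two distorted partners at the transition state at B3LYP-D3(BJ)/def2-SVP in the gas phase. The step as a whole comes to a -24.7 kcal/mol reaction energy in electronic energy between the separate, relaxed molecules of the two sides at ωB97M-V/def2-TZVP//B3LYP-D3(BJ)/def2-SVP in the gas phase. A continuum around the molecules is the next thing to try. Going from the gas phase to the SMD (solvation model based on density) continuum model of acetonitrile at B3LYP-D3(BJ)/def2-SVP, in electronic energy, moves the barrier, counted from the separated molecules, by 0.6 kcal/mol: the two values count as about the same. Going from the gas phase to the SMD (solvation model based on density) continuum model of toluene at B3LYP-D3(BJ)/def2-SVP, in electronic energy, moves the barrier, counted from the separated molecules, by 0.2 kcal/mol: the two values count as about the same.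

That leaves the height you asked about. With the saddle point and the minima on both sides kept as optimised at B3LYP-D3(BJ)/def2-SVP, the barrier in electronic energy above the separated molecules in the gas phase comes to 13.8 kcal/mol at B3LYP-D3(BJ)/def2-SVP, 12.3 kcal/mol at B3LYP-D3(BJ)/6-31G(d), 18.3 kcal/mol at M06-2X/6-311+G(d,p), 21.7 kcal/mol at ωB97X-D/def2-TZVP and 19.3 kcal/mol at ωB97M-V/def2-TZVP. The blind forecast of 19.5 kcal/mol for the barrier in electronic energy above the separated molecules at ωB97M-V/def2-TZVP//B3LYP-D3(BJ)/def2-SVP in the gas phase turned out 0.2 kcal/mol too high, which counts as a hit.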